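`FC(F)(F)O[C:3]([O:7][CH2:8][CH:6]=[CH2:2])=[CH2:5]`

Six atoms make up the ring in which the bonds change: C5, C3, O7, C8, C6 and C2. In the open reactant, `FC(F)(F)O[C:3]([O:7][CH2:8][CH:6]=[CH2:2])=[CH2:5]`, they form a chain in just that order, and its two ends, C5 and C2, are still unbonded. C3 carries a double bond to the methylene carbon C5, a bond to O7 and the trifluoromethoxy group. O7 is bonded to C8, C8 to C6, and C6 carries a double bond to the terminal methylene carbon C2.

The product, `C=CCCC(=O)OC(F)(F)F`, shows what must change, and the full labelled change is `FC(F)(F)O[C:3]([O:7][CH2:8][CH:6]=[CH2:2])=[CH2:5]>>FC(F)(F)O[C:3](=[O:7])[CH2:5][CH2:2][CH:6]=[CH2:8]`. C5-C2 forms and O7-C8 breaks. C3-O7 rises to a double bond, and C8-C6 rises to a double bond. C5-C3 drops to a single bond, and C6-C2 drops to a single bond. The three-carbon unit C8, C6, C2 is bound to O7 through C8 in the reactant and to C5 through C2 in the product. O7 ends up as the carbonyl oxygen of the ester group, and the trifluoromethyl group stays on its own oxygen throughout.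

The fork lies in the shape of the ring, and the list of bonds is common to both paths. Each path starts from the reactant drawn above and ends at the product drawn above, one through a boat transition state and the other through a chair transition state. Which shape comes with the smaller barrier, and by how much? How far has each bond moved at the two transition states? Do the forming and the breaking bond keep pace, and does the answer depend on the shape?

Progress along the bonds needs a common measure, and here charges are IAO charges and bond orders are Wiberg bond orders in the IAO basis, at B3LYP-D3(BJ)/def2-SVP. Where on the path do the two saddle points stand? The transition state is early in both paths.

Now the boat path, and the pair of bonds at the two ends of the change, the new one between C5 and C2 and the old one between O7 and C8. Which of them has come further? At the boat transition state, C5-C2 is less advanced than O7-C8. The chair path has the same six atoms in its ring and the same pair of bonds to follow. At the chair transition state, O7-C8 is further along than C5-C2.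

The next question concerns the heights of the two saddle points. What follows is electronic energy at ωB97M-V/def2-TZVP on geometries from B3LYP-D3(BJ)/def2-SVP in the gas phase wherever nothing else is named, with each barrier counted from the reactant at its lowest located minimum. In the calculation, going from the boat path to the chair path lowers the barrier in electronic energy above the reactant at its lowest located minimum at ωB97M-V/def2-TZVP//B3LYP-D3(BJ)/def2-SVP in the gas phase by 2.9 kcal/mol, from 26.1 kcal/mol to 23.2 kcal/mol. On that gap, the chair path is favoured over the boat path, of the paths computed.

What sets the two transition states apart? One measure is synchronicity, the question of how evenly the bonds change. The synchronicity at the chair transition state, 0.68, is larger than that at the boat transition state, 0.61. And the overall progress of the forming and breaking bonds, and the charges on the ring atoms? The two paths are about the same in the mean share of their change in bond order that the two forming and breaking bonds have made, the charge on C5, the charge on O7, the charge on C8 and the charge on C2, all at the transition state.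

The end of each path is one and the same structure, `C=CCCC(=O)OC(F)(F)F`. The reaction energy in electronic energy between the separate, relaxed molecules of the two sides at ωB97M-V/def2-TZVP//B3LYP-D3(BJ)/def2-SVP in the gas phase on the boat path, -32.2 kcal/mol, and that on the chair path, -32.2 kcal/mol, are about the same.

A final look goes to the barriers on the level of the geometries themselves. The barrier in electronic energy above the reactant at its lowest located minimum at B3LYP-D3(BJ)/def2-SVP in the gas phase on the boat path, 20.6 kcal/mol, is higher than that on the chair path, 18.3 kcal/mol.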